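`O=C[C:3]1=[CH:6][C@H:4]([SiH3:5])[CH:7]=[CH:9]1`

The bond to be made is Si5-C7 and the bond to be broken is Si5-C4, in `O=C[C:3]1=[CH:6][C@H:4]([SiH3:5])[CH:7]=[CH:9]1>>O=C[C:3]1=[CH:9][C@@H:7]([SiH3:5])[CH:4]=[CH:6]1`. Silicon bears three hydrogens and one bond to a ring carbon on each side of the arrow, so the silyl group changes its carbon and nothing leaves the molecule.

Which ring carries these atoms? C3, C6, C4, C7 and C9 close a five-membered carbon ring, and this ring is present on both sides. In the reactant, C3-C6 and C7-C9 are the double bonds and C9-C3 is a single bond. C4 is the one saturated ring carbon, with the silyl group and a hydrogen on it, and it is bonded to C6 and C7. C3 bears the formyl group.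

How far does the silyl group travel? C7 is a direct ring neighbour of C4, so silicon passes from one ring carbon to the next. C7 starts as a double-bonded carbon with one hydrogen and ends as the saturated carbon, with that hydrogen and the silyl group.

What must happen to the double bonds? C4 gives up silicon, and C4-C6 rises to a double bond. C3-C6 drops to a single bond. C7 takes up silicon, and C7-C9 drops to a single bond. C9-C3 rises to a double bond. C3 thus keeps a double bond, now to C9 in place of C6.

How do the two sides relate? The formyl group stays on C3, and its carbon-oxygen double bond is drawn alike on both sides. Read without the labels, the two structures have the same connections and carry opposite marks of handedness at the saturated carbon: they are mirror images of each other.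

How high is the barrier for this shift?

No structure was relaxed in a solvent: each number there rests on single points at the gas-phase geometries and is set against the gas phase; energies are electronic, at B3LYP-D3(BJ)/def2-SVP, the barrier counted from the minimum at the reactant end of the path; 0.5 kcal/mol or less counts as about the same. The calculation finds a barrier of 14.2 kcal/mol in the gas phase. In the conductor-like model acetonitrile lowers the barrier by 0.4 kcal/mol and toluene lowers it by 0.2 kcal/mol: both count as about the same as in the gas phase. In SMD acetonitrile lowers the barrier by 0.3 kcal/mol and toluene lowers it by 0.1 kcal/mol: both count as about the same as in the gas phase. For each solvent the two continuum models, the conductor-like one and SMD, give barriers within 0.5 kcal/mol of each other.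

The charges are IAO charges. The labelled atoms are the ring carbons C3, C4, C6, C7 and C9 and the silicon Si5, and at them Si5-C7 forms, Si5-C4 breaks, C4-C6 and C9-C3 rise to double bonds, and C7-C9 and C3-C6 drop to single bonds. Signs aside, the labelled atoms bear about as much charge at the transition state as at the reactant end of the path. Of every 100 steps computed alike whose labelled atoms bear about as much charge, signs aside, at the transition state, acetonitrile in the conductor-like model lowers the barrier in 51, leaves it about the same in 33 and raises it in 16: this step is one of the 33 with about the same barrier; in SMD acetonitrile leaves this step's barrier about the same.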